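`COC(=O)C[N+:2]([B-:3](F)(F)[CH2:9][CH:7]=[CH2:5])=[CH2:8]>>COC(=O)C[N:2]([B:3](F)F)[CH2:8][CH2:5][CH:7]=[CH2:9]`

`FC(F)[N+:2]([B-:3](F)(F)[CH2:9][CH:7]=[CH2:5])=[CH2:8]>>FC(F)[N:2]([B:3](F)F)[CH2:8][CH2:5][CH:7]=[CH2:9]`

The pair shown is made of two reactions of a single class: each time, from left to right as drawn, a transfer of the allyl group from boron to the imine carbon within the adduct of an allylborane with an imine, over a ring of six, giving an aminoborane.

Single change between the two: the group on N2, a (methoxycarbonyl)methyl group in the (methoxycarbonyl)methyl member and a difluoromethyl group in the difluoromethyl member. The rest goes for both reactions. Left-hand side: one molecule, with a positive formal charge on N2 and a negative one on B3. N2 is double-bonded to the methylene carbon C8 and singly bonded to B3. B3 carries two fluorines and the allyl chain, attached through C9, with its double bond between C7 and C5. Right-hand side: one neutral molecule, the aminoborane, with no formal charges. B3 has just three neighbours, its two fluorines and N2. N2 carries C8, and the chain runs from C8 through C5 and C7 to a terminal double bond at C9. Bond bookkeeping: C5-C8 forms, a new carbon-carbon single bond; C9-B3 breaks. C7-C9 rises to a double bond, C5-C7 drops to a single bond, and N2-C8 drops to a single bond. Where's the varied group? Directly on N2 on both sides, an atom whose bonds change, with its attachment carbon one bond from N2 and two bonds from C8 and from B3.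

The reaction energies compared are electronic ones, for the gas phase; the same structures, those optimised at B3LYP-D3(BJ)/def2-SVP, are used at both levels; a reaction energy is, for both members, the difference between the reactant and the product, each at its lowest located minimum, left-hand side subtracted from right-hand side; which member has the lower, that is the more negative, reaction energy is said only for differences above 1.0 kcal/mol.

The (methoxycarbonyl)methyl member's reaction energy at M06-2X/def2-TZVP amounts to -28.1 kcal/mol, the difluoromethyl member's to -36.4 kcal/mol; the difference comes to 8.3 kcal/mol, and the lower value belongs to the difluoromethyl member.

For the reaction energy at ωB97M-V/def2-TZVP the calculation returns -27.6 kcal/mol for the (methoxycarbonyl)methyl member and -35.9 kcal/mol for the difluoromethyl member: the difluoromethyl member is lower in reaction energy by 8.3 kcal/mol.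

The difference, the difluoromethyl member's reaction energy less the (methoxycarbonyl)methyl member's, is itself a reaction energy: that of a formal exchange, the difluoromethyl member's reaction run forwards and the (methoxycarbonyl)methyl member's run backwards.

The (methoxycarbonyl)methyl member's reaction energy shifts by +0.5 kcal/mol between M06-2X/def2-TZVP and ωB97M-V/def2-TZVP; the difluoromethyl member's shifts by +0.5 kcal/mol: the difference stays at -8.3 kcal/mol, the same to the tenth.

For 182 counted pairs from 134 reactions of the class, the median sizes are 0.3 kcal/mol for the shift of a reaction energy and 0.2 kcal/mol for the change of a difference; in eight pairs out of ten the change stays at 0.3 kcal/mol or less; for the 128 pairs that can be ranked at M06-2X/def2-TZVP, the ranking at ωB97M-V/def2-TZVP is the same in 113, reversed in none and too close to call in 15; this pair is one of the pairs counted for the class.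

In the case of one more pair from this class, estimate the difference at ωB97M-V/def2-TZVP by the one at M06-2X/def2-TZVP; eight times out of ten the two lie within 0.3 kcal/mol; of the 128 ranked pairs the ranking survives in 113; one reaction energy alone shifts by 0.3 kcal/mol in the median, more than the 0.2 kcal/mol of a difference but short of double; the 0.3 kcal/mol reflects how the differences scatter, not how accurate either level is.

In this pair the difference is the same to the tenth at both settings, within the rule's 0.3 kcal/mol; at M06-2X/def2-TZVP as at ωB97M-V/def2-TZVP, the lower reaction energy belongs to the difluoromethyl member.

How often such an estimate holds was counted on some computed cases of the class; for further cases it may hold less often.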